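`O=C1CC[N+:2](=[CH2:5])[N-:9]1.C[CH:6]=[CH2:3]>>C[C@@H:6]1[N:9]2C(=O)CC[N:2]2[CH2:5][CH2:3]1`

`O=C1CC[N+:2](=[CH2:5])[N-:9]1.CO[CH:6]=[CH2:3]>>CO[C@H:6]1[N:9]2C(=O)CC[N:2]2[CH2:5][CH2:3]1`

One class holds both reactions shown: taken from left to right as drawn, either one is a 1,3-dipolar cycloaddition of an azomethine imine to an alkene.

The single change between the two structures is the group on C6: a methyl group in the methyl member, a methoxy group in the methoxy member. The left-hand side of each reaction holds two molecules. One, common to both members, is a five-membered ring with a carbonyl group; N9 is bonded to the carbonyl carbon and carries a formal negative charge, while N2 carries a formal positive charge and a double bond to the exocyclic methylene carbon C5. The other is the alkene, with C3 as its terminal methylene carbon and C6 as the carbon bearing the group. The right-hand side of each reaction holds one molecule without formal charges, in which two five-membered rings share a nitrogen-nitrogen bond. Two bonds form: C5-C3 and N9-C6. C5-N2 drops to a single bond, and C3-C6 drops to a single bond. The changed group sits on C6, an atom whose bonds change, on each side: on the left-hand side on an alkene carbon, on the right-hand side on a ring carbon bonded to N9 and C3. Its point of attachment to C6 is oxygen in the methoxy member and carbon in the methyl member.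

The four numbers rest on the structures optimised at B3LYP-D3(BJ)/def2-SVP, on which the harmonic frequencies are computed at the same level; one definition serves both members: right-hand side less left-hand side, taken between the separate, relaxed molecules of the two sides; the level B3LYP-D3(BJ)/def2-SVP and the gas phase are common to the four reaction energies; lower means further towards the negative; at 1.0 kcal/mol or less apart, two reaction energies are too close to call; the zero-point-corrected energy of a molecule is its electronic energy together with what its harmonic vibrations hold at absolute zero.

Taken in electronic energy, the reaction energy is -44.6 kcal/mol in the methyl member's case and -43.3 kcal/mol in the methoxy member's, so that the methyl member lies 1.3 kcal/mol lower.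

In the zero-point-corrected energy the methyl member shows a reaction energy of -39.3 kcal/mol, the methoxy member one of -38.7 kcal/mol; neither is named as the lower, since 0.6 kcal/mol is too close to call.

The methoxy member's reaction energy less the methyl member's equals the energy of an exchange on paper, in which the methoxy member's reaction runs forwards and the methyl member's backwards.

Between electronic energy and the zero-point-corrected energy the shifts in reaction energy are +5.3 kcal/mol for the methyl member, +4.6 kcal/mol for the methoxy member; with its sign, the difference is +1.3 kcal/mol before and +0.6 kcal/mol after the change, 0.7 kcal/mol apart.

In this class, where 288 pairs of 303 reactions are counted, the median shift of a reaction energy is 4.9 kcal/mol in size, the median change of a difference 0.2 kcal/mol; eight in ten differences change by 0.5 kcal/mol or less; of 200 pairs with a lower member in electronic energy, that member is still the lower in the zero-point-corrected energy in 184, the other one in none, and the call is too close in 16; the pairs counted for the class include this pair.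

Looking ahead to the next pair of this class, estimate the difference in the zero-point-corrected energy by the one in electronic energy; eight times out of ten the two lie within 0.5 kcal/mol; of the 200 ranked pairs the ranking survives in 184; a difference changes by 0.2 kcal/mol in the median, a reaction energy on its own shifts by 4.9 kcal/mol: at least twice as much; the 0.5 kcal/mol reflects how the differences scatter, not how accurate the harmonic treatment is.

Carried over unchanged, this pair's difference would be off by 0.7 kcal/mol, outside the 0.5 kcal/mol allowed; the ranking that can be given in electronic energy, with the methyl member lower, is too close to call in the zero-point-corrected energy.

How often such an estimate holds was counted on some computed cases of the class; for further cases it may hold less often.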